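Let us start with what stands on the board. The reactant `NOC(=O)[CH2:5][O:6][CH:1]=O` has a methylene carbon, C5, in the middle. On one side C5 carries an ester carbonyl whose oxygen is bonded to an amino group. On the other side it carries O6, and O6 holds the formyl carbon C1. H5 is one of the hydrogens on C5. The products are `NOC(=O)[CH:5]=[O:6]` and `O=[CH2:1]`.

Reading across the arrow, the bookkeeping is short. C5-H5 breaks and C1-O6 breaks. C1-H5 forms, which turns the formyl group into formaldehyde. C5-O6 rises to a double bond, and that leaves a new aldehyde beside the ester. At the saddle point the reacting atoms C1, O6, C5 and H5 form a ring of four atoms.

Now we need an energy, and a convention comes with it: unless something else is named, an energy here is an electronic energy at B3LYP-D3(BJ)/def2-SVP in the gas phase, and a barrier is counted from the minimum at the reactant end of the path. The saddle point and the minima on both sides of it were optimised at B3LYP-D3(BJ)/def2-SVP, and every other entry is a single point on those structures.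

How high is the climb for this hydrogen shift, and where does the product pair lie? For the geometry's own level we write down a barrier in electronic energy above the minimum at the reactant end of the path at B3LYP-D3(BJ)/def2-SVP in the gas phase that comes to 77.7 kcal/mol. Beside it goes a reaction energy in electronic energy between the minima at the two ends of the path at B3LYP-D3(BJ)/def2-SVP in the gas phase that comes to 35.4 kcal/mol.

What does the same saddle point give at the other two levels? We take them one by one. The next line on the board is a barrier in electronic energy above the minimum at the reactant end of the path at M06-2X/def2-TZVP//B3LYP-D3(BJ)/def2-SVP in the gas phase that comes to 81.8 kcal/mol. As for the shift, going from B3LYP-D3(BJ)/def2-SVP to M06-2X/def2-TZVP//B3LYP-D3(BJ)/def2-SVP, in electronic energy in the gas phase, raises the barrier, counted from the minimum at the reactant end of the path, by 4.0 kcal/mol. The product side here shows a reaction energy in electronic energy between the minima at the two ends of the path at M06-2X/def2-TZVP//B3LYP-D3(BJ)/def2-SVP in the gas phase that comes to 38.1 kcal/mol.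

Then the third line, where the computation returns a barrier in electronic energy above the minimum at the reactant end of the path at ωB97M-V/def2-TZVP//B3LYP-D3(BJ)/def2-SVP in the gas phase that comes to 79.6 kcal/mol. Against our starting line, going from B3LYP-D3(BJ)/def2-SVP to ωB97M-V/def2-TZVP//B3LYP-D3(BJ)/def2-SVP, in electronic energy in the gas phase, raises the barrier, counted from the minimum at the reactant end of the path, by 1.9 kcal/mol. For the two products we note a reaction energy in electronic energy between the minima at the two ends of the path at ωB97M-V/def2-TZVP//B3LYP-D3(BJ)/def2-SVP in the gas phase that comes to 36.1 kcal/mol.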